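How high is the barrier for the one new carbon-carbon bond in this step?

The reaction as drawn is `CN(c1ccc(Oc2c(-c3onc(c3)C(NC3CCN(CC3)C3CCCCC3)=O)c(cc([c:3]2)OC[CH:4]=[CH2:5])O)cc1)C>>[CH2:5][C@H:4]1COc2cc(O)c(c([c:3]21)Oc1ccc(cc1)N(C)C)-c1onc(C(NC2CCN(CC2)C2CCCCC2)=O)c1`. The step is an attack of an aryl radical on an allyl group that makes a five-membered ring.

Which bonds have to change? C4-C3 forms, and it is the only bond drawn as forming; no bond is drawn as breaking. C5-C4 is a double bond in the reactant and becomes single in the product.

Which groups sit at the reacting atoms? C3 is the radical carbon of the aromatic ring, flanked by the ring carbon that bears the allyloxy oxygen and the ring carbon that bears the aryloxy group. C4 is the inner alkene carbon, joined to the methylene group on that oxygen. C5 is the terminal methylene carbon, and in the product it is the radical centre as drawn.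

How far apart are C3 and C4 at the transition state? The two carbons stand with a C4-C3 length of 2.28 Å at the transition state, against C4-C3 at 1.52 Å at the product end of the path.

And what of the alkene bond across the three structures? The optimised geometries have C5-C4 of length 1.32 Å in the path's first minimum, C5-C4 at 1.35 Å at the saddle and C5-C4 at 1.49 Å in the path's last minimum.

Now the energies. For these, barriers count from the starting minimum, as gas-phase free energy (1 atm, 298 K, Grimme's treatment of low modes). OrbMol v2 (a neural network potential) provided the coordinates and energies. The ring closure has a barrier that comes to 2.9 kcal/mol. A single initial conformer underlies the barrier.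

Where does the step come out? The calculation returns a -32.7 kcal/mol reaction energy between the path's two minima. The potential was fitted to ωB97M-V in def2-TZVPD.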